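`C=[C:3]([N:5](C)[NH2:7])[CH2:9]C`

At the saddle point the reacting atoms form a ring of five: H7, N7, N5, C3 and C9. In the reactant `C=[C:3]([N:5](C)[NH2:7])[CH2:9]C` four of its five links are ordinary bonds. N7 carries H7, N7 is joined to N5, N5 to C3, and C3 to the methylene carbon C9 of the ethyl group. The fifth link, between C9 and H7, is absent in the reactant.

What has to happen inside this ring? The whole step is `C=[C:3]([N:5](C)[NH2:7])[CH2:9]C>>C[CH3:9].[H]/[N:7]=[N+:5](/C)[C-:3]=C`. The bond C9-H7 forms. The bond C9-C3 breaks, and the bond N7-H7 breaks as well. The ethyl group thus leaves C3 with a hydrogen taken from the terminal nitrogen and departs as ethane, `CC`.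

What remains of the rest of the molecule? The second product is `[H]/[N:7]=[N+:5](/C)[C-:3]=C`. As drawn, N5-N7 rises to a double bond, N5 bears a formal positive charge, and C3 bears a formal negative charge while it keeps its double bond to the terminal methylene carbon. One neutral molecule has turned into two, and one of them is drawn with separated charges.

How high is the saddle point of such a step, and where do the products lie against the reactant? Before any energy is named, the convention: what follows is electronic energy at B3LYP-D3(BJ)/def2-SVP in the gas phase wherever nothing else is named, with each barrier counted from the minimum at the reactant end of the path. For the climb to the five-membered ring, the optimised structures yield a barrier in electronic energy above the minimum at the reactant end of the path at B3LYP-D3(BJ)/def2-SVP in the gas phase that comes to 85.9 kcal/mol. For the far end of the path the same structures yield a reaction energy in electronic energy between the minima at the two ends of the path at B3LYP-D3(BJ)/def2-SVP in the gas phase that comes to 54.0 kcal/mol.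

How much do these two numbers move when the dispersion term is left out of the energy? For the barrier, set against B3LYP-D3(BJ)/def2-SVP, B3LYP/def2-SVP//B3LYP-D3(BJ)/def2-SVP moves the barrier, counted from the minimum at the reactant end of the path, by 0.6 kcal/mol, which counts as about the same, both in electronic energy in the gas phase. The single points at this level also give a reaction energy in electronic energy between the minima at the two ends of the path at B3LYP/def2-SVP//B3LYP-D3(BJ)/def2-SVP in the gas phase that comes to 51.2 kcal/mol.

What does the next level, with its own basis set, make of the same step? Here, set against B3LYP-D3(BJ)/def2-SVP, M06-2X/def2-TZVP//B3LYP-D3(BJ)/def2-SVP raises the barrier, counted from the minimum at the reactant end of the path, by 5.4 kcal/mol, both in electronic energy in the gas phase. The products then stand at a reaction energy in electronic energy between the minima at the two ends of the path at M06-2X/def2-TZVP//B3LYP-D3(BJ)/def2-SVP in the gas phase that comes to 58.3 kcal/mol.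

And the remaining level? In this case, set against B3LYP-D3(BJ)/def2-SVP, ωB97M-V/def2-TZVP//B3LYP-D3(BJ)/def2-SVP raises the barrier, counted from the minimum at the reactant end of the path, by 5.0 kcal/mol, both in electronic energy in the gas phase. Between the two ends of the path it finds a reaction energy in electronic energy between the minima at the two ends of the path at ωB97M-V/def2-TZVP//B3LYP-D3(BJ)/def2-SVP in the gas phase that comes to 58.3 kcal/mol.

How do the four barriers read side by side? In the calculation, with the saddle point and the minima on both sides kept as optimised at B3LYP-D3(BJ)/def2-SVP, the barrier in electronic energy above the minimum at the reactant end of the path in the gas phase comes to 85.9 kcal/mol at B3LYP-D3(BJ)/def2-SVP, 85.3 kcal/mol at B3LYP/def2-SVP, 91.3 kcal/mol at M06-2X/def2-TZVP and 90.9 kcal/mol at ωB97M-V/def2-TZVP.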